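The bonds change in a ring of six reacting atoms at the saddle point of `c1ccc(-[c:4]2[cH:7][cH:3]o[cH:8]2)cc1.FC(F)C[CH:9]=[O:5]>>FC(F)C[C@@H:9]1[C@@H:3]2O[C@@H:8]([C:4](c3ccccc3)=[CH:7]2)[O:5]1`: C3, C7, C4 and C8 from the oxygen ring that carries the phenyl group, with O5 and C9 from the carbonyl group of the other molecule. That saddle point is exo. As drawn, from left to right, this step is a hetero-Diels-Alder reaction of a diene with a heterodienophile.

Which bonds must change? Reading the two sides of the drawing, C3-C9 is a new bond and C8-O5 is a new bond, so two bonds form and the two molecules end up tied to each other at two places. C9-O5 drops to a single bond. C3-C7 drops to a single bond, C4-C8 drops to a single bond, and C7-C4 rises to a double bond. The ring oxygen stays on C3 and C8 and ends as a bridge between them.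

Where was this geometry found? The saddle point and the minima on both sides were optimised at B3LYP-D3(BJ)/def2-SVP in gas phase. The other two levels, B3LYP-D3(BJ)/6-31G(d) and M06-2X/def2-TZVP, are single points on those geometries. What each of them does to the barrier is still open, and so is the height of the barrier at each level.

Unless something else is named, barriers are counted from the separated molecules and given in electronic energy, in the gas phase, at B3LYP-D3(BJ)/def2-SVP.

Start with the level that keeps the functional of the optimisation and changes the basis set: what does B3LYP-D3(BJ)/6-31G(d) do to the barrier? In electronic energy in the gas phase, the change from B3LYP-D3(BJ)/def2-SVP to B3LYP-D3(BJ)/6-31G(d)//B3LYP-D3(BJ)/def2-SVP lowers the barrier, counted from the separated molecules, by 1.6 kcal/mol.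

Next comes a level that differs in functional and in basis set: what does M06-2X/def2-TZVP do to the same barrier? In electronic energy in the gas phase, the change from B3LYP-D3(BJ)/def2-SVP to M06-2X/def2-TZVP//B3LYP-D3(BJ)/def2-SVP raises the barrier, counted from the separated molecules, by 3.8 kcal/mol.

Where, then, does the barrier itself stand at each of the three levels? With the saddle point and the minima on both sides kept as optimised at B3LYP-D3(BJ)/def2-SVP, the barrier in electronic energy above the separated molecules in the gas phase comes to 20.3 kcal/mol at B3LYP-D3(BJ)/def2-SVP, 18.7 kcal/mol at B3LYP-D3(BJ)/6-31G(d) and 24.1 kcal/mol at M06-2X/def2-TZVP.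

And what separates the two sides of the step, the product against the starting molecules? The calculation arrives first at a reaction energy of 0.7 kcal/mol between the separate, relaxed molecules of the two sides, in electronic energy at B3LYP-D3(BJ)/def2-SVP in the gas phase. Then comes a reaction energy of -1.7 kcal/mol between the separate, relaxed molecules of the two sides, in electronic energy at B3LYP-D3(BJ)/6-31G(d)//B3LYP-D3(BJ)/def2-SVP in the gas phase. The last of the three is a reaction energy of -1.7 kcal/mol between the separate, relaxed molecules of the two sides, in electronic energy at M06-2X/def2-TZVP//B3LYP-D3(BJ)/def2-SVP in the gas phase.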